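`C[Si](C)(C)[C@H:4]1[CH:5]=[C:2](C(F)(F)F)[O:1]1>>C[Si](C)(C)/[CH:4]=[CH:5]/[C:2](C(F)(F)F)=[O:1]`

`N#Cc1ccc([C@H:4]2[CH:5]=[C:2](C(F)(F)F)[O:1]2)cc1>>N#Cc1ccc(/[CH:4]=[CH:5]/[C:2](C(F)(F)F)=[O:1])cc1`

As drawn, from left to right, either reaction is a four-electron ring opening of a 2H-oxete.

One thing differs between the two drawings: the group on C4. The trimethylsilyl member has a silicon atom bonded straight to C4, and that silicon carries three methyl groups. The 4-cyanophenyl member has a benzene ring bonded to C4 through one ring carbon, with the cyano group on the ring carbon para to that attachment point. The rest of the two reactants is the same.

Each reactant is a four-membered ring of one oxygen and three carbons, with one carbon-carbon double bond in it. Going round the ring: O1 is bonded to C2, C2 is double-bonded to C5, C5 is bonded to C4, and C4 is bonded to O1. C2 carries a trifluoromethyl group, C5 one hydrogen, and C4 one hydrogen plus the varied group, drawn with a defined configuration.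

Now the bonds, the same for both reactions. O1-C4 breaks, and the ring is open. No pair of separate atoms becomes bonded. O1-C2 rises to a double bond. C2-C5 drops to a single bond. C5-C4 rises to a double bond.

Worth noting for later: the varied group stands on an atom that loses a bond, directly on one end of the breaking bond.

The products are open-chain ketones. C2 is the carbonyl carbon, with O1 on it, the trifluoromethyl group on one side and C5 on the other. The varied group stays on C4, drawn trans to the carbonyl across the alkene.

The barriers are given in electronic energy, all of them at B3LYP-D3(BJ)/def2-SVP; both media use one set of geometries, optimised in the gas phase; the two barriers have the same kind of zero: the reactant at its lowest located minimum; no lower barrier is named where the two lie within 1.0 kcal/mol.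

The trimethylsilyl member's barrier stands at 25.5 kcal/mol and the 4-cyanophenyl member's at 16.9 kcal/mol in the gas phase; between the two lies a gap of 8.6 kcal/mol, the 4-cyanophenyl member being the lower.

In a conductor-like polarizable continuum model of acetonitrile, the trimethylsilyl member has a barrier of 23.9 kcal/mol and the 4-cyanophenyl member one of 15.2 kcal/mol, a gap of 8.7 kcal/mol with the 4-cyanophenyl member as the lower.

Set against the gas phase, the conductor-like model of acetonitrile moves the trimethylsilyl member's barrier by -1.6 kcal/mol and the 4-cyanophenyl member's by -1.7 kcal/mol; the gap, the 4-cyanophenyl member's barrier less the trimethylsilyl member's, goes from -8.6 kcal/mol to -8.7 kcal/mol: a move of 0.1 kcal/mol.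

Taking the counted pairs of the class together, 368 pairs of 264 reactions, the median size of a barrier's move is 1.8 kcal/mol, that of a gap's move 0.4 kcal/mol; 0.9 kcal/mol or less is the move of eight gaps in ten; among the 296 pairs with a called gap in the gas phase the order is the same in the conductor-like model of acetonitrile for 287, the other way round for none and too close to call for 9; this pair is one of those counted.

For a further pair of this class, what the gap is in the gas phase serves as the estimate in the conductor-like model of acetonitrile, and eight of ten stay within 0.9 kcal/mol of that; against a gap's 0.4 kcal/mol, a barrier's own median move is 1.8 kcal/mol: twice as much or more; how true the continuum model is lies outside these numbers.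

For this pair the gap's move is 0.1 kcal/mol: within the 0.9 kcal/mol that covers eight cases of ten; the order of the two holds, with the 4-cyanophenyl member the lower in the gas phase as in the conductor-like model of acetonitrile.

How often such an estimate holds was counted on some computed cases of the class; for further cases it may hold less often.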